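A: A methyl group and a fluorine atom flank the moving part in both molecules. In `c1(NC(C2CC2)C2CC2)nc(C)[n:9][c:8]2c1n[c:4]([n:5]2-[c:2]1[c:1](cc(c[cH:3]1)OC(F)F)[F:10])[CH3:6]`, case A, N5-C2 joins a five-membered ring to a benzene ring. Of the four atoms beside the axis of case A, C8 belongs to a fused ring, C4 bears a methyl group, C3 bears a hydrogen and C1 bears a fluorine. The five-membered ring shares an edge with a six-membered ring holding two nitrogens, and that ring carries an amino group whose carbon holds two cyclopropyl rings. The benzene ring also carries a difluoromethoxy group.

B: In `[n:14]1[c:12]([c:18](c(C)c(n1Cc1ccc(Cl)cc1)=O)[CH3:17])-[c:15]1[cH:11]cc(F)n[c:13]1F`, case B, C12-C15 joins a six-membered ring with a carbonyl group to a pyridine ring. Around C12-C15 of case B, C13 bears a fluorine, C11 bears a hydrogen, C18 bears a methyl group and N14 is bare. A chlorobenzyl group sits on the other ring nitrogen, and the pyridine nitrogen lies between two fluorine-bearing carbons. The axis of case A leaves a ring nitrogen, the axis of case B a ring carbon.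

A: The energies and coordinates were produced by a neural network potential, OrbMol v2.

B: What motion do they share?

A: Each shows a biaryl-type turn through the plane.

B: Which atoms meet on the way through?

A: In the flat form of case A C4 lines up with C3, and C8 with C1. Going through the plane brings C18 of case B past C11 and N14 past C13.

B: Take case A first. What happens to the geometry?

A: The twist of one ring against the other of case A reads 0° at the saddle, against about 70° at the start and about 70° at the end. On the edge where C4 of case A faces C3, the closest contact at the saddle point is H6···H3 at 1.92 Å. At the saddle point, where C8 of case A meets C1, N9···F10 is down to 2.48 Å. At the transition state N5-C2 of case A comes to 1.44 Å; it is 1.42 Å at the start and 1.42 Å at the end. The angle C4-N5-C2 of case A is 128° at the start, 126° in the transition structure and 128° at the end.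

B: And the energy?

A: Counting starts at the first minimum, with gas-phase electronic energy. The path over that saddle point gives a 19.4 kcal/mol barrier for case A. Each barrier comes from one starting conformer only. The end minus the start of case A is 0.2 kcal/mol, too little to call one the lower. One transition state was found in each molecule, and others may exist.

B: What stands behind these energies?

A: The potential mimics ωB97M-V/def2-TZVPD.

B: Now case B, with its six-membered ring at the axis.

A: The twist about C12-C15 of case B is about 60° at the start, 1° at the transition state and about 65° at the end. On the edge where C18 of case B faces C11, the closest contact at the saddle point is H17···H11 at 1.96 Å. Its energy profile gives a barrier of 9.1 kcal/mol for case B. The end minus the start of case B is 0.2 kcal/mol, too little to call one the lower.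

B: Case A has the higher barrier, 10.3 kcal/mol above that of case B.

A: Is the whole gap set at the axis?

B: These molecules differ in more than the groups next to the axis.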